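The question is how high the barrier of this step is and which numbers can stand for it.

In `c1ccc([C:7]#[N+:2][S-:1])cc1` a phenyl ring sits on C7, and C7 is joined through N2 to the terminal sulfur S1, which carries the negative charge, with the positive charge on N2. In `C/[CH:8]=[CH:3]/c1ccoc1` the alkene carbon C8 bears a methyl group and C3 bears a furan ring. The product is `C[C@@H:8]1[C:7](c2ccccc2)=[N:2][S:1][C@H:3]1c1ccoc1`, which holds a five-membered ring. The new bonds are C7-C8 and S1-C3. C8-C3 drops to a single bond, and C7-N2 is drawn double in the product. As drawn, from left to right, this step is a 1,3-dipolar cycloaddition of a nitrile sulfide to an alkene.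

From the structures one would expect a high-energy dipole with a small frontier orbital gap to react readily with an ordinary alkene. The forecaster reasoned that substituents on both alkene carbons would add some cost. It expected a barrier a little above that of an alkene with one substituent. For the reaction energy, the forecaster reasoned that trading two pi bonds for two new single bonds would release much energy. It judged the new sulfur-carbon bond to be a weak one. It thought the dipole poorly stabilized, so it expected the net release to be large. Loss of the conjugation between furan ring and alkene should cost a little.

To fix terms, what follows is electronic energy at ωB97M-V/def2-TZVP on geometries from B3LYP-D3(BJ)/def2-SVP in the gas phase, with each barrier counted from the separated molecules, wherever nothing else is named. The calculation gives a barrier of 10.9 kcal/mol above the separated molecules, in electronic energy at ωB97M-V/def2-TZVP//B3LYP-D3(BJ)/def2-SVP in the gas phase. The blind forecast of 12.0 kcal/mol for the barrier in electronic energy above the separated molecules at ωB97M-V/def2-TZVP//B3LYP-D3(BJ)/def2-SVP in the gas phase lies 1.1 kcal/mol over the calculated value and counts as a hit.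

The barrier in electronic energy above the separated molecules in the gas phase, always with the saddle point and the minima on both sides as optimised at B3LYP-D3(BJ)/def2-SVP, comes to 5.3 kcal/mol at B3LYP-D3(BJ)/def2-SVP, 16.7 kcal/mol at B3LYP/6-31G(d), 10.8 kcal/mol at M06-2X/6-311+G(d,p), 12.5 kcal/mol at ωB97X-D/def2-TZVP and 10.9 kcal/mol at ωB97M-V/def2-TZVP. Taking the level of the geometries as the reference, from B3LYP-D3(BJ)/def2-SVP to B3LYP/6-31G(d)//B3LYP-D3(BJ)/def2-SVP the barrier, counted from the separated molecules, rises by 11.4 kcal/mol; both barriers are in electronic energy in the gas phase. Next, from B3LYP-D3(BJ)/def2-SVP to M06-2X/6-311+G(d,p)//B3LYP-D3(BJ)/def2-SVP the barrier, counted from the separated molecules, rises by 5.5 kcal/mol; both barriers are in electronic energy in the gas phase. In the same way, from B3LYP-D3(BJ)/def2-SVP to ωB97X-D/def2-TZVP//B3LYP-D3(BJ)/def2-SVP the barrier, counted from the separated molecules, rises by 7.2 kcal/mol; both barriers are in electronic energy in the gas phase.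

Now to where the step leads. The path ends with a reaction energy of -40.5 kcal/mol between the minima at the two ends of the path, in electronic energy at ωB97M-V/def2-TZVP//B3LYP-D3(BJ)/def2-SVP in the gas phase. It also carries a reaction energy of -30.2 kcal/mol between the minima at the two ends of the path, in electronic energy at B3LYP-D3(BJ)/def2-SVP in the gas phase. The step has a reaction energy of -49.3 kcal/mol between the separate, relaxed molecules of the two sides, in electronic energy at ωB97M-V/def2-TZVP//B3LYP-D3(BJ)/def2-SVP in the gas phase. The blind forecast of -42.0 kcal/mol for the reaction energy in electronic energy between the separate, relaxed molecules of the two sides at ωB97M-V/def2-TZVP//B3LYP-D3(BJ)/def2-SVP in the gas phase lies 7.3 kcal/mol over the calculated value.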